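`Fc1cccc([N+:10](=[CH2:7])[CH-:1]/[CH:5]=[CH:3]\[CH3:8])c1`

The bond to make is H8-C7 and the bond to break is H8-C8, and you can read both from the reaction as drawn: `Fc1cccc([N+:10](=[CH2:7])[CH-:1]/[CH:5]=[CH:3]\[CH3:8])c1>>Fc1cccc([N:10]([CH3:7])/[CH:1]=[CH:5]\[CH:3]=[CH2:8])c1`. As drawn, from left to right, this step is a [1,6] shift of hydrogen from a methyl group, cis to the dipole on the far carbon of the vinyl group, to the methylene end of a vinyl azomethine ylide, giving an N-methyl-1-aminodiene. What is the reactant? Start at N10, which carries the formal positive charge and three groups: a phenyl ring with fluorine meta to N10, the methylene carbon C7 by a double bond, and C1 by a single bond. C1 carries the formal negative charge and one hydrogen. Where does the chain go from C1? C1 is bonded to C5, C5 is double-bonded to C3, and C3 bears the methyl carbon C8, which holds H8 among its three hydrogens. C1 and C8 stand cis across that double bond. What is new in the product? C7 is now a methyl carbon bearing the former H8, N10-C7 drops to a single bond, and N10 is a neutral amine nitrogen. C5-C1 rises to a double bond, C3-C5 drops to a single bond, and C8-C3 rises to a double bond, with C8 now a methylene end. N10 and C3 stand cis across the new double bond between C1 and C5. Both barriers are electronic energies in the gas phase, counted from the reactant at its lowest located minimum, on geometries from B3LYP-D3(BJ)/def2-SVP. At M06-2X/def2-TZVP this step's barrier is 7.6 kcal/mol, at ωB97M-V/def2-TZVP 7.2 kcal/mol: a move by -0.4 kcal/mol. The moves of 127 steps computed alike in its class have the median -0.6 kcal/mol; eight of ten of those steps lie between -1.2 kcal/mol and 0.0 kcal/mol: this step lies inside that span. What carries over to a next step computed alike is the barrier at M06-2X/def2-TZVP plus the class's median, with an allowance of 0.6 kcal/mol, as an estimate of the barrier at ωB97M-V/def2-TZVP: among the steps counted the allowance covered eight of ten or more. Before anything is added, this step's two barriers stand 0.4 kcal/mol apart; the sum with the median is 7.0 kcal/mol, 0.2 kcal/mol the distance left: within the allowance. None of the 127 steps counted is this step.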